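At the reactant end of the path, before any bond has started to change, all the atoms still belong to one molecule, and the reaction runs from that molecule to two: `C[C:8]1=[C:3](C=O)[C:7](=[O:4])[C:5](=[O:6])[O:10]1>>C[C:8]([C:3](C=O)=[C:7]=[O:4])=[O:10].[C-:5]#[O+:6]`. As drawn, from left to right, this step is a loss of carbon monoxide from a furan-2,3-dione to an alpha-oxoketene.

Take the reactant atom by atom. It is a five-membered ring of four carbons and one oxygen: C8, C3, C7, C5 and O10, closed by the bond from O10 back to C8. C8 and C3 share the one carbon-carbon double bond of the ring. C7 carries a ketone oxygen, O4. Its neighbour C5 carries O6 as a carbonyl oxygen and is also bonded to the ring oxygen O10, so C5 is the carbon of an ester group held inside the ring. The two carbonyl carbons C7 and C5 are bonded directly to each other. Two groups sit on the ring: a methyl group on C8 and a formyl group on C3. C3 is bonded to C8, C7 and the formyl carbon.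

Now follow the atoms across to the product side. Two ring bonds break: O10-C5 and C5-C7. Those are the two bonds that hold C5 in the ring, so C5 leaves with O6 alone as carbon monoxide, `[C-:5]#[O+:6]`. The ring is gone, and what stays behind is the open chain `C[C:8](=[O:10])[C:3](=[C:7]=[O:4])C=O`. O10-C8 rises to a double bond, so the old ring oxygen ends up as the oxygen of an acetyl group, with the methyl group still on C8. C3-C8 drops to a single bond. C7-C3 rises to a double bond, and C7 then carries a double bond to C3 and another to O4. C5-O6 rises to a triple bond in the carbon monoxide. The methyl group and the formyl group come through unchanged, and the formyl group stays on C3.

How far have O10-C5 and C5-C7 come at the saddle point, and where does that stand among steps of the same kind?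

How far a bond has come means the share that it has made of its change in Wiberg bond order between the path's two ends; energies are electronic, at B3LYP-D3(BJ)/def2-SVP, in the gas phase, counted from the minimum at the reactant end of the path. This step's barrier is 26.6 kcal/mol and its reaction energy +18.4 kcal/mol. The saddle point has O10-C5 at 2.14 Å (bond order 0.20) and C5-C7 at 2.16 Å (bond order 0.30). The 158 steps of its class, computed alike, have a median of 69% for how far the two breaking bonds have come at the saddle point, and eight of ten lie between 65% and 74%; here it is 73% on the mean: this step lies at the upper edge of that span, within a point of its end. Up to a reaction energy of +18.8 kcal/mol, their median, these steps make up the less uphill half, with saddle points at a median of 67%; the other half at 72%: in this class the bonds have come less far at the saddle points of the less uphill steps; this step is of the less uphill half. Over 87 classes computed alike the classes' saddle points lie at a median of 27% in the most downhill third of the classes, by their median reaction energies (-107.9 kcal/mol to -31.5 kcal/mol), of 39% in the middle third and of 51% in the third at the uphill end (-9.5 kcal/mol to +39.7 kcal/mol); this step's class, at +18.8 kcal/mol, stands in the last third; for related steps textbooks know this direction, the more downhill the earlier the saddle point, as the Hammond postulate. Of every 100 steps of this step's class 78 have the bond in O10-C5's place further along at the saddle point, 0 the one in C5-C7's place, and in 22 the two are level or no call can be made; for this step no call can be made. Eight of ten or more of the steps of this step's class keep within 5 points of its median; allow for as much on a next step of the class; less far the less uphill that next step is. B3LYP-D3(BJ)/def2-SVP puts this step's reaction energy too high: on the same geometries ωB97M-V/def2-TZVP gives +11.4 kcal/mol. At ωB97M-V/def2-TZVP the median reaction energy for this step's class would be about +12 kcal/mol in place of +18.8 kcal/mol.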